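In `C[CH:5]([C:8](C#N)=[O:4])[NH2:6]>>C[CH:5]1[O:4][C:8]1(C#N)[NH2:6]` the bonds to be made are C8-N6 and C5-O4, the bond to be broken is C5-N6, and C8-O4 drops to a single bond. This step is classed by the bonds that change in it: a carbon-nitrogen bond forms, a carbon-oxygen bond forms, a carbon-nitrogen bond breaks and a carbon-oxygen double bond becomes a single bond; the other members are steps that start from one molecule, taken from two public data sets and computed anew, that share this pattern. Of a structure only the changing bonds, and which of them have an atom in common, decide on membership; 9 non-hydrogen atoms is the largest member's size. The reactant is a single open-chain molecule, an acyl cyanide: its carbonyl carbon C8 is doubly bonded to O4 and carries a cyano group. The neighbour of C8 on the other side is C5, a saturated carbon that bears a methyl group, one hydrogen and the amino group, whose nitrogen is N6. N6 stands on C5 alone and O4 on C8 alone, on adjacent carbons. C8 has three neighbours in the reactant and four in the product. What is new in the product, `C[CH:5]1[O:4][C:8]1([NH2:6])C#N`, is a three-membered ring of C5, O4 and C8, an epoxide. C5 now bears O4 where it bore N6, and C8 bears N6 beside its cyano group and the ring oxygen. Neither structure carries a formal charge. The geometries come from B3LYP-D3(BJ)/def2-SVP; the barriers, electronic energies in the gas phase, count from the minimum at the reactant end of the path. At M06-2X/def2-TZVP this step's barrier is 72.6 kcal/mol, at ωB97M-V/def2-TZVP 70.3 kcal/mol: a move by -2.3 kcal/mol. Over 109 steps of the class, computed alike, that change has a median of -0.6 kcal/mol; its middle eight tenths run from -2.4 kcal/mol to +0.5 kcal/mol: this step lies inside that span. Here the allowance outweighs the class's median move, -0.6 kcal/mol; the barrier at ωB97M-V/def2-TZVP of a next step computed alike is estimated by its barrier at M06-2X/def2-TZVP with the class's median added, give or take 1.8 kcal/mol: eight of ten or more of the counted steps lay inside. If nothing is added, this step's barrier at M06-2X/def2-TZVP is 2.3 kcal/mol off the one at ωB97M-V/def2-TZVP; the sum with the median, 72.0 kcal/mol, is 1.7 kcal/mol off, within the allowance. The 109 steps counted include this step.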